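Bonds to make and break, read off `C[C:2]1=[CH:4][C@@H:3](F)[O:6]1>>C[C:2](/[CH:4]=[CH:3]\F)=[O:6]`: O6-C3 breaks, and that is the one bond on the list that goes away outright, while the atoms of O6-C2, C4-C3 and C2-C4 stay joined and change order.

As drawn, from left to right, this step is a four-electron ring opening of a 2H-oxete.

Reactant, atom by atom. It is a four-membered ring of O6, C2, C4 and C3, with C2-C4 drawn as its one double bond. O6 is the sole heteroatom in the ring, joined by single bonds to C2 and to C3, and it carries nothing else. C2 bears a methyl group, its one substituent outside the ring. C4 bears one hydrogen. C3 bears a fluorine and a hydrogen, and it is the one stereocentre of the molecule. So the fluorine sits right on one end of the breaking bond, and the methyl group sits on the carbon at O6's other bond.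

Product, same atoms, nothing added and nothing leaving, so this is an isomerisation. The ring is gone and the chain runs from the methyl group through C2, C4 and C3 to the fluorine. C2 is now a ketone carbon with O6 as its carbonyl oxygen, which makes the product a methyl ketone and a fluorinated enone. C3 is an alkene carbon bearing the fluorine and a hydrogen, and the stereocentre is gone with the ring. The alkene is drawn cis: C2 and the fluorine stand on the same side of C4-C3.

Bookkeeping for each bond. O6-C3 breaks. O6-C2 rises to a double bond. C4-C3 rises to a double bond. C2-C4 drops to a single bond. In curly arrows that takes two electron pairs: the pair of the O6-C3 bond moves over to O6-C2, and the second pair of C2-C4 moves over to C4-C3. The methyl group, the fluorine and the two hydrogens on the ring carbons keep their places on C2, C3 and C4.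

How far a bond has come means the share that it has made of its change in Wiberg bond order between the path's two ends; energies are electronic, at B3LYP-D3(BJ)/def2-SVP, in the gas phase, counted from the minimum at the reactant end of the path. The step has a barrier of 30.7 kcal/mol and a reaction energy of -21.7 kcal/mol. The saddle point has O6-C3 at 2.05 Å (bond order 0.44). The breaking bond has come 55% of its way at the saddle point; the 209 steps of its class computed alike show a median of 48%, eight of ten between 45% and 57%: this step lies inside that span. Up to a reaction energy of -27.6 kcal/mol, their median, these steps make up the more downhill half, with saddle points at a median of 48%; the other half at 50%: 2 points apart, the more downhill half the less far along, but step by step the tie is weak (a correlation of +0.23 between reaction energy and progress; under +0.50): in this class the two halves do not part clearly; this step is of the less downhill half. Beside two other classes computed alike, from the most downhill on, each with its median reaction energy and the median of how far the bonds have come at its saddle points: a 1,3-dipolar cycloaddition of a nitrone to an alkyne, 223 steps: -43.3 kcal/mol, 31%; this step's class, 209 steps: -27.6 kcal/mol, 48%; an electrocyclic ring opening of a cyclobutenone to a vinylketene, 632 steps: -1.5 kcal/mol, 59%. On a next step of this step's class allow for 9 points to either side of the class's median: eight of ten or more of its steps lie within that.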